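Student: In `N[C:9](N)=[N:3][C:8](=O)[NH:7]O>>N[C:9](N)([N:3]=[C:8]=O)[NH:7]O`, what does the hydroxylamino nitrogen do on its way from one carbon to the other, and how high is the climb?

Tutor: Start with the drawing of `N[C:9](N)=[N:3][C:8](=O)[NH:7]O`. C9 carries two amino groups and a double bond to N3. N3 is joined to the carbonyl carbon C8, and C8 bears its oxygen and N7. N7 carries one hydrogen and a hydroxyl group. In `N[C:9](N)([N:3]=[C:8]=O)[NH:7]O` the same N7, with its hydrogen and hydroxyl group, sits on C9, which now has four single bonds, all to nitrogen. C8 keeps only N3 and oxygen, each through a double bond. N7-C9 forms and N7-C8 breaks. C9-N3 drops to a single bond, and C8-N3 rises to a double bond. The reacting atoms N7, C8, N3 and C9 make a ring of four atoms at the transition state.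

What would one say from the structures alone? The forecaster reasoned that the lone pair on N7 attacks C9, so that the new bond should develop while the old one is still short. It thought that cutting N7 loose from C8 too soon would leave a poorly stabilised fragment. The barrier was expected to be high for a migration through four centres. The forecaster argued that the hydroxyl group on N7 makes it a poorer nucleophile, and that the two amino groups on C9 would resist its becoming tetrahedral. It judged the product to lie above the reactant, so the transition state should look like the product. Beyond the saddle the forecaster pictured one continuous descent, since the isocyanate should form once the old bond has begun to go.

Now the calculation, with two conventions to settle. For the energies, barriers are counted from the minimum at the reactant end of the path; unless something else is named they are given in electronic energy, in the gas phase, at B3LYP-D3(BJ)/def2-SVP. For the bonds, by bond order is meant the Wiberg bond order in the IAO basis.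

Walk along the path and stop at its top, watching the two distances from N7: at 53% of the stretch of the path in which the bonds change the electronic energy at B3LYP-D3(BJ)/def2-SVP in the gas phase is 35.4 kcal/mol above the minimum at the reactant end of the path, with N7-C9 at 1.82 Å (bond order 0.52), N7-C8 at 1.59 Å (0.73). Taken as the climb of this step, that is a 35.4 kcal/mol barrier in electronic energy above the minimum at the reactant end of the path at B3LYP-D3(BJ)/def2-SVP in the gas phase. A single-point energy on the same geometries yields a 34.4 kcal/mol barrier in electronic energy above the minimum at the reactant end of the path at ωB97M-V/def2-TZVP//B3LYP-D3(BJ)/def2-SVP in the gas phase. On the height, the blind forecast of 40.0 kcal/mol for the barrier in electronic energy above the minimum at the reactant end of the path at B3LYP-D3(BJ)/def2-SVP in the gas phase lies 4.6 kcal/mol over the calculated value.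

Where does that top stand among the bond changes? The blind forecast that the transition state would be late does not hold: judged by how far the bond changes have come, the transition state is central.

Next the sequence of the two bonds to N7. The forecast that N7-C9 would change before N7-C8 along the path holds: along the path N7-C8 lags behind N7-C9.

Then go on to the product end of the stretch and look again at both carbons beside N7: at 100% of the stretch of the path in which the bonds change the electronic energy at B3LYP-D3(BJ)/def2-SVP in the gas phase is 26.0 kcal/mol above the minimum at the reactant end of the path, with N7-C9 at 1.52 Å (bond order 0.91), N7-C8 at 2.33 Å (0.07).

As to the form of the whole path, the blind forecast that the path would run in one stage holds: the path has a single stage.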